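Question: how does the ring of `O[C@@H]1C=CCCC1` come apart into `C=C`, `C#C` and `C=CO`, where on the path does the transition state lie, and how high is the barrier?

Start with the groups on the reacting atoms, using the labels of `O[C@@H:1]1[CH:9]=[CH:8][CH2:7][CH2:2][CH2:5]1`. All six ring atoms are carbon and all six take part. C1 carries the hydroxyl group and is joined to C9 on one side and to the methylene carbon C5 on the other. C9 and C8 share the ring's only double bond. C7, C2 and C5 are methylene groups. The position next to the double bond is held by C1 on one side and by C7 on the other.

Three ring bonds alternate with three that stay. C5-C2 breaks, C1-C9 breaks and C7-C8 breaks. Of the bonds that stay, C1-C5 rises to a double bond and so does C2-C7. The C8-C9 pair leaves as the two-carbon fragment with a triple bond. The reacting atoms form a ring of six atoms at the transition state.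

What would one expect from the structures alone? The forecaster reasoned that six electrons move round the ring, so that the fragmentation should be possible in one step. It reasoned that the products would hold much weaker bonding than the ring, so the barrier should be very high. The forecaster inferred that such a costly step should have a late transition state. On the sequence, the forecaster argued that C1-C9 is both allylic (a mistake: the bond is vinylic, as C9 is itself an alkene carbon) and next to the oxygen-bearing carbon, so it should stretch before C5-C2, which it pictured as an unactivated ring bond. The forecaster concluded that this unevenness would give the path two stages over a single saddle point.

Now the path itself, from the reactant end. Two conventions are needed: what follows is electronic energy at B3LYP-D3(BJ)/def2-SVP in the gas phase wherever nothing else is named, with each barrier counted from the minimum at the reactant end of the path, and by bond order is meant the Wiberg bond order in the IAO basis, by charge the IAO charge. The thing to look at on the way up is the three breaking bonds side by side, in length and bond order: at 24% of the stretch of the path in which the bonds change the electronic energy at B3LYP-D3(BJ)/def2-SVP in the gas phase is 81.9 kcal/mol above the minimum at the reactant end of the path, with C5-C2 at 2.02 Å (bond order 0.89), C1-C9 at 1.94 Å (0.82), C7-C8 at 1.81 Å (0.92).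

Next, look at the same three bonds at the top of the path, where the calculation gives this: at 62% of that stretch the energy is 130.6 kcal/mol, with C5-C2 at 2.33 Å (bond order 0.32), C1-C9 at 2.27 Å (0.28), C7-C8 at 2.15 Å (0.36). On where that saddle point stands, the blind forecast that the transition state would be late holds: judged by how far the bond changes have come, the transition state is late.

Do the three bonds go one by one? As for the pair the forecaster singled out, the forecast that C1-C9 would change before C5-C2 along the path meets numbers that point both ways: on the way up the bond orders put C1-C9 slightly ahead and the lengths put C5-C2 slightly ahead, so neither leads by enough on every measure for a firm call. At the saddle point itself C1-C9 and C5-C2 are about equally far along at the transition state, and C5-C2 and C7-C8 are about equally far along at the transition state. On the form of the path, the blind forecast that the path would run in two stages does not hold: the path has a single stage.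

That leaves the height. For the climb the calculation gives a barrier of 130.6 kcal/mol in electronic energy above the minimum at the reactant end of the path at B3LYP-D3(BJ)/def2-SVP in the gas phase. With the energy taken again on the same geometries, it gives a barrier of 136.1 kcal/mol in electronic energy above the minimum at the reactant end of the path at ωB97M-V/def2-TZVP//B3LYP-D3(BJ)/def2-SVP in the gas phase. Against the path's own value, the blind forecast of 88.0 kcal/mol for the barrier in electronic energy above the minimum at the reactant end of the path at B3LYP-D3(BJ)/def2-SVP in the gas phase came out 42.6 kcal/mol too low.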